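Groups at the reacting atoms, straight off the drawing `Cl[c:6]1o[cH:4][cH:9][cH:8]1.O=C/[CH:3]=[CH:7]/c1ccco1>>O=C[C@H:3]1[C@@H:4]2O[C@@:6](Cl)([CH:8]=[CH:9]2)[C@@H:7]1c1ccco1`: on the left, chlorine sits on C6 of a furan ring, and the ring oxygen links C6 to C4, which carries a hydrogen. In the other molecule a formyl group sits on C3 and a furyl group on C7, trans across the C7-C3 double bond, with one hydrogen on each of these two carbons.

As drawn, from left to right, this step is a Diels-Alder reaction.

The left side is two molecules, a chlorofuran and an unsaturated aldehyde with a furyl group at its far alkene carbon. The right side is one molecule, a bicyclic adduct. New on the product side are C6-C7, which joins the chlorine-bearing carbon to the furyl-bearing one, and C4-C3, which joins the hydrogen-bearing carbon beside the ring oxygen to the formyl-bearing one. Two bonds form, and none is drawn as breaking. C7-C3 drops to a single bond. In the old furan ring, C6-C8 and C9-C4 each drop to a single bond, and C8-C9 rises to a double bond. A six-membered carbon ring runs C3, C4, C9, C8, C6, C7, and the oxygen bridges C4 and C6 across it, closing two five-membered rings that share that oxygen. C6 now has four singly bonded neighbours: chlorine, oxygen, C8 and C7. C4 has hydrogen, oxygen, C9 and C3. The product is drawn with a defined configuration at C3, C4, C6 and C7.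

A reaction energy is the difference between the separate, relaxed molecules of the two sides; both levels are run on one set of geometries, from B3LYP-D3(BJ)/def2-SVP; the energies are electronic, in the gas phase. This step's reaction energy reads -2.2 kcal/mol at B3LYP-D3(BJ)/def2-SVP and 3.8 kcal/mol at B3LYP-D3(BJ)/def2-TZVP; the shift is +6.0 kcal/mol; the two levels give the reaction energy opposite signs. For this class (4,069 counted steps), the shift has its median at +7.6 kcal/mol; +5.0 kcal/mol to +8.9 kcal/mol holds eight of ten; this step is among those counted and lies inside that span. For a further step in this class, the class's rule gives that step's reaction energy at B3LYP-D3(BJ)/def2-TZVP as the one at B3LYP-D3(BJ)/def2-SVP plus 7.6 kcal/mol, with a margin of 2.6 kcal/mol, as far as that span reaches from the median; the margin is on the shift between the two levels alone, not on how accurate either level is. This step by the rule: -2.2 kcal/mol plus 7.6 kcal/mol comes to 5.4 kcal/mol; the calculation at B3LYP-D3(BJ)/def2-TZVP has 3.8 kcal/mol, a gap of 1.6 kcal/mol, inside the margin. This step's reaction energy is better taken from ωB97M-V/def2-TZVP, which on the same geometries gives -9.5 kcal/mol. In electronic energy the step is therefore downhill, not uphill.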